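Bonds to make in `C[C:4]#[N+:7][O-:5].CCN(C)[C:2]#[N:6]>>CCN(C)[c:2]1[o:5][n:7][c:4](C)[n:6]1`: C4-N6 and O5-C2. The step drawn here, read from left to right, is a 1,3-dipolar cycloaddition of a nitrile oxide to a nitrile. Those two bonds form, and the drawing has no bond that breaks: every atom of both reactants ends up in one product. On the left stands the nitrile oxide, a neutral molecule with formal charges on two neighbouring atoms, plus on N7 and minus on O5. Its reacting unit is the three-atom chain C4, N7, O5, with C4 at one end and O5 at the other. C4 carries a methyl group and has a triple bond to N7, while O5 has its single bond to N7 and nothing else. The second reactant is the nitrile, and its reacting unit is the cyano group, C2 triple-bonded to N6. C2 also carries an amino nitrogen, which bears one ethyl and one methyl group. The product is an oxadiazole, a five-membered ring free of formal charges, running O5, N7, C4, N6, C2 and back to O5. In a Kekulé drawing of that ring, C4-N7 and N6-C2 are double bonds where the reactants have triple bonds, and the ring's two new bonds are single. One set of geometries, optimised at B3LYP-D3(BJ)/def2-SVP, serves both levels; by reaction energy is meant the difference between the separate, relaxed molecules of the two sides; the comparison is of electronic energies in the gas phase. This step's reaction energy is -64.8 kcal/mol at B3LYP-D3(BJ)/def2-SVP and -69.2 kcal/mol at ωB97M-V/def2-TZVP; the shift is -4.4 kcal/mol. Within the class, over 66 counted steps, the shift has a median of -4.7 kcal/mol, eight of ten from -5.3 kcal/mol to -3.6 kcal/mol; this step, one of those counted, lies inside that span. On a further step of the class, take 4.7 kcal/mol off its reaction energy at B3LYP-D3(BJ)/def2-SVP to estimate the one at ωB97M-V/def2-TZVP, usually to within 1.1 kcal/mol, that span's farthest reach from its median; what the margin covers is the shift's spread among the counted steps, not the error of either level. Applied to this step, the rule turns -64.8 kcal/mol into -69.5 kcal/mol (less 4.7 kcal/mol); at ωB97M-V/def2-TZVP the calculation gives -69.2 kcal/mol; the difference, 0.3 kcal/mol, is inside the margin.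

How often such an estimate holds was counted on some computed cases of the class; for further cases it may hold less often.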